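Bonds to make and break, read off `C[C:4]1=[CH:5][C@H:1]2[O:7][C:6](=O)[C@:3]1(C(F)(F)F)[CH:11]=[CH:2]2>>O=[C:6]=[O:7].C[c:4]1[c:3](C(F)(F)F)[cH:11][cH:2][cH:1][cH:5]1`: C3-C6 and C1-O7 break, and no bond forms between atoms that are unbonded in the reactant. As drawn, from left to right, this step is a retro-Diels-Alder loss of carbon dioxide from the bicyclic adduct of a 2-pyrone and an alkyne.

The reactant `C[C:4]1=[CH:5][C@@H:1]2[CH:2]=[CH:11][C@@:3]1(C(F)(F)F)[C:6](=O)[O:7]2` is one bicyclic molecule. Its bridgeheads are C1 and C3, and three two-atom bridges join them: C5 with C4, C2 with C11, and O7 with C6. Every ring in it has six members. C1 carries one hydrogen and is bonded to O7, C5 and C2. C3 carries the trifluoromethyl group and is bonded to C6, C4 and C11. C4 carries the methyl group and C5 one hydrogen, and these two share a double bond. C11 and C2 share the other carbon-carbon double bond, with one hydrogen each. C6 is the carbonyl carbon of a cyclic ester: it has a double bond to its own oxygen, a single bond to O7, and its bond to C3.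

Now the changes. C3-C6 breaks, which cuts the carbonyl carbon away from the bridgehead with the trifluoromethyl group. C1-O7 breaks, which cuts the ester oxygen away from the other bridgehead. O7-C6 rises to a double bond. The six carbons C1, C2, C11, C3, C4 and C5 stay behind as one ring. C3-C11, C3-C4, C2-C1 and C1-C5, all drawn single in the reactant, gain double-bond character, while C11-C2 and C4-C5, drawn double there, give some up.

New in the products: free carbon dioxide, `O=[C:6]=[O:7]`, with two double bonds to oxygen at C6 and no carbon neighbour, and a benzene ring, `C[c:4]1[cH:5][cH:1][cH:2][cH:11][c:3]1C(F)(F)F`, with the methyl group on C4 and the trifluoromethyl group on the neighbouring C3. C1 now bears a hydrogen and no oxygen, and neither C1 nor C3 is a stereocentre any more.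

B3LYP-D3(BJ)/def2-SVP for energies, geometries and harmonic frequencies alike, an ideal gas at 298.15 K and 1 atm; in this class one molecule passes through the saddle point, and barriers count from the reactant at its lowest located minimum. The Gibbs free energy of activation is the electronic barrier plus the changes in zero-point energy and thermal enthalpy, plus the entropy term, which is minus the temperature times the change in entropy. The barrier goes from 14.2 kcal/mol in electronic energy to 12.3 kcal/mol in free energy: by -1.9 kcal/mol. One molecule keeps its translation and nearly all its rotation: the entropy term alone comes to -0.4 kcal/mol. Over 163 counted reactions of the class: a median of -1.9 kcal/mol, -2.2 kcal/mol to -1.5 kcal/mol for four in five; here it lies inside that range. Taking 1.9 kcal/mol off the electronic barrier of each of these reactions gave the one in free energy to within 0.4 kcal/mol in at least four cases in five: the margin to keep. Here: 12.3 kcal/mol with the median correction, 12.3 kcal/mol by the calculation: 0.0 kcal/mol apart, inside the margin.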